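How high is the barrier of this step, and which of its many numbers should I quote?

Let us start with the drawing: `C/[N+:9]([O-:2])=[CH:7]/C1CC1.C/[CH:3]=[CH:8]/OC(F)(F)F>>C[N:9]1[O:2][C@H:3](C)[C@@H:8](OC(F)(F)F)[C@@H:7]1C1CC1`. C7 carries a cyclopropyl ring and one hydrogen, and it is double-bonded to N9. N9 bears a methyl group and the negatively charged O2. Across the alkene, C8 carries a trifluoromethoxy group and C3 a methyl group. The step drawn here, read from left to right, is a 1,3-dipolar cycloaddition of a nitrone to an alkene. Two bonds form, C7-C8 and O2-C3. C7-N9 drops to a single bond, and C8-C3 drops to a single bond. The product carries a five-membered ring.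

Before any number, consider what the structures suggested. The forecaster reasoned that the trifluoromethoxy group would make the alkene less nucleophilic and would take up room near the new C7-C8 bond. It expected the climb to be a bit harder than for a plain nitrone and alkene. The forecaster reasoned that two sigma bonds would replace two pi bonds and that the charge separation of the nitrone would be relieved; it expected the step to run clearly downhill.

Now for the numbers. Unless the sentence names something else, read every energy as electronic energy at ωB97M-V/def2-TZVP on geometries from B3LYP-D3(BJ)/def2-SVP in the gas phase and every barrier as measured from the separated molecules. The exo transition state has a barrier of 12.3 kcal/mol above the separated molecules, in electronic energy at ωB97M-V/def2-TZVP//B3LYP-D3(BJ)/def2-SVP in the gas phase. Concerning its height, the blind forecast of 15.0 kcal/mol for the barrier in electronic energy above the separated molecules at ωB97M-V/def2-TZVP//B3LYP-D3(BJ)/def2-SVP in the gas phase came out 2.7 kcal/mol too high.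

That is only the first of your numbers. With the zero-point term included, the step shows a barrier of 13.5 kcal/mol above the separated molecules, in electronic energy with zero-point energy at ωB97M-V/def2-TZVP//B3LYP-D3(BJ)/def2-SVP in the gas phase. Enthalpy gives a barrier of 12.9 kcal/mol above the separated molecules, in enthalpy at ωB97M-V/def2-TZVP//B3LYP-D3(BJ)/def2-SVP in the gas phase.

The free energy of activation is the difference in Gibbs free energy between the transition state and the separated reactants in their standard state. Treated harmonically, the climb comes to a barrier of 27.4 kcal/mol above the separated molecules, in free energy (harmonic, 1 atm) at ωB97M-V/def2-TZVP//B3LYP-D3(BJ)/def2-SVP in the gas phase. The treatment of the low modes then leads to a barrier of 27.9 kcal/mol above the separated molecules, in free energy (low modes after Grimme, 1 atm) at ωB97M-V/def2-TZVP//B3LYP-D3(BJ)/def2-SVP in the gas phase. The standard state comes last, and the harmonic route arrives at a barrier of 25.5 kcal/mol above the separated molecules, in free energy (harmonic, 1 M) at ωB97M-V/def2-TZVP//B3LYP-D3(BJ)/def2-SVP in the gas phase. The Grimme route arrives at a barrier of 26.0 kcal/mol above the separated molecules, in free energy (low modes after Grimme, 1 M) at ωB97M-V/def2-TZVP//B3LYP-D3(BJ)/def2-SVP in the gas phase.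

Finally, look at where the step leads. The path ends in a -26.7 kcal/mol reaction energy between the minima at the two ends of the path, in electronic energy at ωB97M-V/def2-TZVP//B3LYP-D3(BJ)/def2-SVP in the gas phase. The calculation also has a -18.4 kcal/mol reaction energy between the minima at the two ends of the path, in electronic energy at B3LYP-D3(BJ)/def2-SVP in the gas phase. The step shows a -36.2 kcal/mol reaction energy between the separate, relaxed molecules of the two sides, in electronic energy at ωB97M-V/def2-TZVP//B3LYP-D3(BJ)/def2-SVP in the gas phase. The blind forecast of -30.0 kcal/mol for the reaction energy in electronic energy between the separate, relaxed molecules of the two sides at ωB97M-V/def2-TZVP//B3LYP-D3(BJ)/def2-SVP in the gas phase came out 6.2 kcal/mol too high. Endo and exo go by the alkene's methyl group here, and not by its ether group.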